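`C/[N+:1]([CH2-:5])=[CH:6]\C.COC(=O)C[C:7]#[CH:9]`

Let us put the bonds on the board. C6-C9 forms and C5-C7 forms, so two new bonds have to be made. C6-N1 drops to a single bond. C9-C7 is drawn triple on the left and double on the right. The reaction as drawn is `C/[N+:1]([CH2-:5])=[CH:6]\C.COC(=O)C[C:7]#[CH:9]>>COC(=O)C[C:7]1=[CH:9][C@H:6](C)[N:1](C)[CH2:5]1`.

We read the left side slowly. N1 carries the formal positive charge and a methyl group. It is singly bonded to C5, the carbon with the formal negative charge, and doubly bonded to C6, which bears the other methyl group. So C5, N1 and C6 make a three-atom unit with C5 and C6 as its ends. In the alkyne, C9 is the carbon with the hydrogen, and C7 carries the methylene arm that leads to the ester group. No bond of that ester group is redrawn. On the right, C5 is bonded to C7 and C6 is bonded to C9. The drawn product holds a ring of five atoms. Going round it, we meet N1, C5, C7, C9 and C6, and the double bond of that ring joins C7 and C9. C6 is drawn there as a stereocentre.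

As drawn, from left to right, this step is a 1,3-dipolar cycloaddition of an azomethine ylide to an alkyne.

We need a convention for our numbers: the level is B3LYP-D3(BJ)/def2-SVP in the gas phase, the energies are given in electronic energy and a barrier is counted from the complex of the two partners, unless something else is named. For the bonds, the bond orders are of Wiberg's kind, in the IAO basis and the charges are IAO charges.

We start walking from the reactant end. Where does the transition state lie? 22% of the stretch of the path in which the bonds change lies before the transition state.

At that spot we look at the pair C6 and C9, and at the pair C5 and C7. 22% into the stretch of the path in which the bonds change, the electronic energy at B3LYP-D3(BJ)/def2-SVP in the gas phase stands at 2.4 kcal/mol above the complex of the two partners; C6-C9 is 2.50 Å long (bond order 0.19), C5-C7 is 2.56 Å long (0.18).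

How high is the climb to it? The calculation finds a 2.4 kcal/mol barrier in electronic energy above the complex of the two partners at B3LYP-D3(BJ)/def2-SVP in the gas phase. Right beside it stands a 3.0 kcal/mol barrier in electronic energy above the complex of the two partners at ωB97M-V/def2-TZVP//B3LYP-D3(BJ)/def2-SVP in the gas phase.

How far have the two forming bonds come at that saddle point? The two forming bonds have made 17% of their change in bond order at the transition state, on average: by that measure (under 40% early, over 60% late) it is early; where it lies on the way, in per cent of the stretch, is another measure.

Now we take C6-C9 and C5-C7 as a pair. Do they change side by side, or one after the other? Along the path C6-C9 and C5-C7 change together. In the calculation, the path runs in one stage.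

We go on along the stretch to a point in its closing part, and we look once more at C6-C9 and C5-C7. 96% into the stretch of the path in which the bonds change, the electronic energy at B3LYP-D3(BJ)/def2-SVP in the gas phase stands at 60.1 kcal/mol below the complex of the two partners; C6-C9 is 1.71 Å long (bond order 0.92), C5-C7 is 1.62 Å long (0.94). The point at 96% of that stretch is not the path's end: its energy stands 16.3 kcal/mol above the minimum at the product end of the path. In the calculation the step has a reaction energy of -76.4 kcal/mol in electronic energy between the minima at the two ends of the path at B3LYP-D3(BJ)/def2-SVP in the gas phase.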